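The forecaster could see the drawn structures, the list of bonds that change, and what was asked. It could see no energy, no distance and no bond order from the calculation.

The structures themselves are quickly read. The open chain `N/[N:7]=[C:6](N)\[C:9](N)=[CH:2]\O` runs from N7 through C6 and C9 to C2. N7 bears an amino group, C6 and C9 each carry an amino group, and C2 carries a hydroxyl group and one hydrogen. In the ring compound `N[N:7]1[C@H:2](O)[C:9](N)=[C:6]1N` the two chain ends are joined, so a ring of four atoms closes. C2-N7 forms. C9-C2 drops to a single bond, C6-C9 rises to a double bond, and C6-N7 drops to a single bond. No bond of the skeleton is lost along the way.

The forecaster reasoned that this is a ring closure of a four-atom conjugated chain, and it thought such closures costly. It expected the small ring to be a poor trade for the open chain, which would give up its conjugation on closing. The forecaster concluded that the transition state should lie toward the ring side of the path, that is, late. It argued that the amino groups and the hydroxyl group would push electron density into the chain, and that the amino group on N7 would make N7 a keener nucleophile. To the forecaster this polar help should bring the chain ends closer at the saddle point, and it should also bring the barrier down from what a bare hydrocarbon chain would need. The barrier was expected to stay high all the same.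

Now the calculation. On the terms used, by bond order is meant the Wiberg bond order in the IAO basis, by charge the IAO charge, at B3LYP-D3(BJ)/def2-SVP. At the saddle point the calculation gives C2-N7 at 2.10 Å at the transition state, with a bond order of 0.48 for C2-N7. Measured against the finished ring, C2-N7 has covered 51% of the way to its product bond order. For the closed ring the calculation gives C2-N7 at 1.55 Å at the product end of the path. The rest of the chain at the saddle point shows a bond order of 1.19 for C9-C2 at the transition state, a bond order of 1.44 for C6-C9 and a bond order of 1.21 for C6-N7. As to the course of events, along the path the bonds change in one stage.

How polar are the two chain ends? Before the climb the calculation gives a charge of 0.07 e on C2 at the reactant end of the path and a charge of -0.26 e on N7. At the top it gives a charge of 0.13 e on C2 at the transition state and a charge of -0.31 e on N7.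

That leaves the price of the closure. For what follows, energies are given in electronic energy at M06-2X/def2-TZVP//B3LYP-D3(BJ)/def2-SVP in the gas phase, unless something else is named, and a barrier is counted from the minimum at the reactant end of the path. According to the calculation, the same saddle point gives a barrier in electronic energy above the minimum at the reactant end of the path in the gas phase of 55.7 kcal/mol at B3LYP-D3(BJ)/def2-SVP, 53.6 kcal/mol at ωB97M-V/def2-TZVP and 55.5 kcal/mol at M06-2X/def2-TZVP. For the whole step it gives a reaction energy of 21.9 kcal/mol in electronic energy between the minima at the two ends of the path at M06-2X/def2-TZVP//B3LYP-D3(BJ)/def2-SVP in the gas phase.

The verdicts can be taken item by item. On the new bond: the blind forecast of 2.00 Å for C2-N7 at the transition state came out 0.10 Å too short, which counts as a hit. On where the saddle point lies along the path: the blind forecast that the transition state would be late does not hold: the transition state is central. On the height of the climb: the blind forecast of 38.0 kcal/mol for the barrier in electronic energy above the minimum at the reactant end of the path at M06-2X/def2-TZVP//B3LYP-D3(BJ)/def2-SVP in the gas phase came out 17.5 kcal/mol too low.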